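What does exchanging the 4-nitrophenyl group of `C=C(/[CH:9]=[CH:3]\[CH:7]=[CH:1]/[CH3:4])c1ccc([N+](=O)[O-])cc1` for the 2-chlorophenyl group of `C=C(/[CH:9]=[CH:3]\[CH:7]=[CH:1]/[CH3:4])c1ccccc1Cl` do to the shift of H4 from C4 to C9?

As drawn, C4 is a methyl carbon at one end of the diene C9, C3, C7, C1. C9 at the other end carries the alkene carbon that holds the aryl group and a methylene end. The changed group therefore sits on none of the carbons from C4 to C9; it stands on the neighbour of C9, outside the reacting chain. H4-C4 breaks and H4-C9 forms. C4-C1 and C7-C3 each rise to a double bond, while C1-C7 and C3-C9 each drop to a single bond.

The forecaster reasoned that the aryl ring would feel the shift only through the intervening vinyl linkage. It expected the ortho chlorine to twist its ring out of the plane of the attached alkene. The forecaster thought that slight negative character at the transition state might reach the 4-nitrophenyl ring only indirectly, and that conjugation should stabilize that reactant somewhat. The forecaster concluded that these two small effects would roughly cancel and that the two barriers should lie very close together.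

Energies are given in electronic energy at ωB97M-V/def2-TZVP//B3LYP-D3(BJ)/def2-SVP in the gas phase, unless something else is named, and a barrier is counted from the reactant at its lowest located minimum. The blind forecast that the two barriers would come out about the same does not hold: the barrier in electronic energy above the reactant at its lowest located minimum at ωB97M-V/def2-TZVP//B3LYP-D3(BJ)/def2-SVP in the gas phase for the 4-nitrophenyl member, 40.0 kcal/mol, is lower than that for the 2-chlorophenyl member, 41.4 kcal/mol. As for the size of the gap, the blind forecast of 0.6 kcal/mol for the gap between the two barriers in electronic energy above the reactant at its lowest located minimum at ωB97M-V/def2-TZVP//B3LYP-D3(BJ)/def2-SVP in the gas phase came out 0.8 kcal/mol too small. Read from one member to the other, the barrier in electronic energy above the reactant at its lowest located minimum at ωB97M-V/def2-TZVP//B3LYP-D3(BJ)/def2-SVP in the gas phase of the 2-chlorophenyl member lies 1.4 kcal/mol above that of the 4-nitrophenyl member.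

Now the transition states. Bond orders are Wiberg bond orders in the IAO basis, at B3LYP-D3(BJ)/def2-SVP. The group stands next to C9, and the bond to look at now is H4-C9, then H4-C4. H4-C9 at the transition state of the 4-nitrophenyl member, 1.46 Å, and H4-C4, 1.43 Å, are about the same. In the other structure, H4-C4 at the transition state of the 2-chlorophenyl member, 1.42 Å, is shorter than H4-C9, 1.46 Å. At the transition state of the 4-nitrophenyl member, H4-C4 and H4-C9 are about equally far along, and at the transition state of the 2-chlorophenyl member, H4-C4 and H4-C9 are about equally far along. Set side by side, the two members are about the same in the H4-C9 distance, the H4-C4 distance, the share of its change in bond order that H4-C9 has made and the share of its change in bond order that H4-C4 has made, all at the transition state. On the position along the path, the transition state is central in both members.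

Then comes the end of the step: the reaction energy in electronic energy between the separate, relaxed molecules of the two sides at ωB97M-V/def2-TZVP//B3LYP-D3(BJ)/def2-SVP in the gas phase for the 4-nitrophenyl member, 2.4 kcal/mol, and that for the 2-chlorophenyl member, 1.5 kcal/mol, are about the same. A final pair of barriers comes from the geometry calculation itself: the barrier in electronic energy above the reactant at its lowest located minimum at B3LYP-D3(BJ)/def2-SVP in the gas phase for the 4-nitrophenyl member, 37.9 kcal/mol, is lower than that for the 2-chlorophenyl member, 39.5 kcal/mol.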